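How high is the barrier for this molecule to lose its nitrogen?

Let us begin with what the drawing holds at the reacting atoms: `O=[C:9]([CH:4]=[N+:1]=[N-:2])[CH2:3]CBr>>[N:2]#[N:1].O=[C:9]=[CH:4][CH2:3]CBr`. As drawn, from left to right, this step is a Wolff rearrangement.

In the reactant, C9 is a carbonyl carbon with three neighbours: its oxygen, C3 and C4. C4 bears one hydrogen and the diazo group, in which N1 stands on C4 with the formal positive charge and N2 at the end with the negative one. C3 is a methylene carbon, and the bromine sits on the next carbon along the chain. C4-N1 breaks, N1-N2 rises to a triple bond, and N1 and N2 leave as dinitrogen. C3-C9 breaks and C3-C4 forms, which moves C3 from C9 onto C4. In the new chain, C9-C4 rises to a double bond: C9 bears its oxygen and C4, and C4 bears its hydrogen and C3.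

Electronic energies in the gas phase, barriers from the reactant at its lowest located minimum; both levels on geometries from B3LYP-D3(BJ)/def2-SVP. This step's barrier is 38.5 kcal/mol at M06-2X/def2-TZVP and 34.5 kcal/mol at ωB97M-V/def2-TZVP: it moves by -4.0 kcal/mol. Among the 107 steps of its class computed alike the median move is -4.0 kcal/mol; between -4.3 kcal/mol and -3.7 kcal/mol lie eight of ten: this step lies inside that span. To estimate the barrier at ωB97M-V/def2-TZVP of a next step computed alike, take its barrier at M06-2X/def2-TZVP, add the median of the class and keep 0.3 kcal/mol as allowance; eight of ten or more of the counted steps lay inside. Taken as it is, this step's barrier at M06-2X/def2-TZVP misses the one at ωB97M-V/def2-TZVP by 4.0 kcal/mol; adding the median gives 34.5 kcal/mol and leaves 0.0 kcal/mol: within the allowance. This step belongs to the 107 steps counted.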